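`O=[c:5]1[o:7][c:4](-c2cccc(-c3ccc(Cl)cc3)c2)[n:1][s:6]1`

The question is which bonds change between the labelled atoms of the reaction below, and how its barrier is to be stated.

C4 carries a substituted phenyl ring, C5 carries a carbonyl oxygen outside the ring, and O7 and S6 stand on either side of C5, as drawn: `O=[c:5]1[o:7][c:4](-c2cccc(-c3ccc(Cl)cc3)c2)[n:1][s:6]1>>O=[C:5]=[O:7].Clc1ccc(-c2cccc([C:4]#[N+:1][S-:6])c2)cc1`.

The step drawn here, read from left to right, is a loss of carbon dioxide from a 1,3,4-oxathiazol-2-one to a nitrile sulfide.

The reactant is one uncharged molecule with three rings. Its five-membered ring runs from N1 to C4, on to O7, C5 and S6, and back to N1, so nitrogen and sulfur are directly joined. C4 stands between N1 and O7 and is drawn with a double bond to N1. C5 stands between O7 and S6. The phenyl ring on C4 bears a second phenyl ring at its meta position, and this second ring holds a chlorine para to the link between the two rings. All the bonds that change lie in the five-membered ring; the two phenyl rings and the chlorine appear unchanged on the right-hand side.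

Two ring bonds break, C4-O7 and S6-C5, and the five-membered ring is opened at both places. C5, O7 and the carbonyl oxygen form one of the products, carbon dioxide, where C5-O7 rises to a double bond. In the other product, C4-N1 rises to a triple bond. C4 now bears the substituted phenyl ring and N1, N1 bears a formal positive charge, and S6, bonded to N1 alone, bears a formal negative charge.

B3LYP-D3(BJ)/def2-SVP for energies, geometries and harmonic frequencies alike, an ideal gas at 298.15 K and 1 atm; in this class one molecule passes through the saddle point, and barriers count from the reactant at its lowest located minimum. Added here are the changes in zero-point energy and thermal enthalpy and the entropy term, which is minus the temperature times the change in entropy. A correction of -3.2 kcal/mol leads from 33.8 kcal/mol in electronic energy to 30.6 kcal/mol in free energy. One molecule keeps its translation and nearly all its rotation: the entropy term alone comes to -1.6 kcal/mol. 197 reactions counted for the class: a median correction of -3.4 kcal/mol, four in five between -4.0 kcal/mol and -2.9 kcal/mol; here it lies inside that range. Among these reactions a correction of -3.4 kcal/mol brought the electronic barrier to the one in free energy, within a margin of 0.6 kcal/mol, in at least four cases in five. Here: 30.4 kcal/mol with the median correction, 30.6 kcal/mol by the calculation: 0.2 kcal/mol apart, inside the margin. For steps of this kind the more reliable ωB97M-V/def2-TZVP puts the electronic barrier about 8 kcal/mol higher than B3LYP-D3(BJ)/def2-SVP does, which would make it about 42 kcal/mol for this step.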